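I start with the reactant, `[CH2:3]=[C:6]=[CH:1]N[C:9](N)=[O:2]`, and read what is attached where. An allene runs from C1 through C6 to the methylene end C3. C1 carries a hydrogen and a nitrogen. That nitrogen is bonded to the carbonyl carbon C9, which also holds an amino group and the oxygen O2. So this is a urea with an allenyl group on one of its nitrogens.

Now the product, `[CH2:3]=[C:6]1[CH:1]=[NH+][C-:9](N)[O:2]1`. O2 is bonded to C6, the central allene carbon. The new bond is C6-O2. Counting round the drawn product, I pass O2, C9, the nitrogen, C1 and C6, so the ring has five members. C9-O2 drops to a single bond. C1-C6 drops to a single bond as well, and the bond from C1 to the ring nitrogen rises to a double bond. C3 stays outside the ring as a methylene group, drawn double-bonded to C6. The ring nitrogen is drawn with a positive formal charge and C9 with a negative one. With labels the whole step is `N[C:9](N[CH:1]=[C:6]=[CH2:3])=[O:2]>>N[C-:9]1[NH+]=[CH:1][C:6](=[CH2:3])[O:2]1`.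

At the saddle point the reacting atoms form a ring of five atoms. The geometries of that saddle point and of the minima on both sides come from B3LYP-D3(BJ)/def2-SVP. Two further levels are single points on those structures.

My questions are these. How high is the climb to close this ring? How much does the number move when the level changes?

Before any energy I fix the convention: unless something else is named, an energy here is an electronic energy at B3LYP-D3(BJ)/def2-SVP in the gas phase, and a barrier is counted from the minimum at the reactant end of the path.

I take the shifts before the barriers, one level after the other. For the M06-2X level, in electronic energy in the gas phase, the change from B3LYP-D3(BJ)/def2-SVP to M06-2X/def2-TZVP//B3LYP-D3(BJ)/def2-SVP raises the barrier, counted from the minimum at the reactant end of the path, by 1.5 kcal/mol. Next comes the other single-point level, where in electronic energy in the gas phase, the change from B3LYP-D3(BJ)/def2-SVP to ωB97M-V/def2-TZVP//B3LYP-D3(BJ)/def2-SVP moves the barrier, counted from the minimum at the reactant end of the path, by 0.3 kcal/mol, which counts as about the same.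

Now the barriers themselves, in the same order of levels. Computed for this ring closure, keeping the structures of the saddle point and of the minima on both sides as B3LYP-D3(BJ)/def2-SVP gave them, the barrier in electronic energy above the minimum at the reactant end of the path in the gas phase is 35.2 kcal/mol at B3LYP-D3(BJ)/def2-SVP, 36.7 kcal/mol at M06-2X/def2-TZVP and 35.5 kcal/mol at ωB97M-V/def2-TZVP.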